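The first molecule, `FC(F)(F)[C:6]#[N+:1][O-:5]`, is a chain of three reacting atoms: carbon C6, nitrogen N1 and oxygen O5. C6 carries the trifluoromethyl group, N1 bears the formal positive charge and O5 the formal negative one.

The second molecule, `O=C1C=CC(=O)[CH:3]=[C:8]1Br`, is a six-membered carbon ring with two carbonyl groups and two ring double bonds. One of these double bonds is C3-C8. C8 carries the bromine atom and C3 a hydrogen atom, and each of the two is flanked by one of the carbonyl carbons.

Which bonds must change to reach `O=C1C=CC(=O)[C@H:3]2[C:6](C(F)(F)F)=[N:1][O:5][C@@:8]12Br`? C6-C3 forms and O5-C8 forms. C3-C8 drops to a single bond, and C6-N1 drops to a double bond. At the saddle point the reacting atoms C6, N1, O5, C8 and C3 form a ring of five atoms. In the product, bromine and O5 share the carbon C8, and the trifluoromethyl group is still on C6, now next to C3.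

On what geometries do the energies stand? The saddle point and the minima on both sides were optimised at B3LYP-D3(BJ)/def2-SVP in the gas phase; each other level is a single point on those structures. One convention comes before any energy: unless something else is named, an energy here is an electronic energy at B3LYP-D3(BJ)/def2-SVP in the gas phase, and a barrier is counted from the separated molecules.

How high is the barrier at the geometry's own level, and what do the two other levels give for it? Here the calculation finds that on the geometries optimised at B3LYP-D3(BJ)/def2-SVP, the saddle point's and those of the minima on both sides, the barrier in electronic energy above the separated molecules in the gas phase comes to 5.5 kcal/mol at B3LYP-D3(BJ)/def2-SVP, 4.2 kcal/mol at B3LYP-D3(BJ)/6-31G(d) and 5.6 kcal/mol at PBE0-D3(BJ)/def2-SVP.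

How much energy does the closing of the two new bonds set free? At the geometry's own level the step has a reaction energy of -37.7 kcal/mol in electronic energy between the separate, relaxed molecules of the two sides at B3LYP-D3(BJ)/def2-SVP in the gas phase. With the other basis set the computed value is a reaction energy of -41.5 kcal/mol in electronic energy between the separate, relaxed molecules of the two sides at B3LYP-D3(BJ)/6-31G(d)//B3LYP-D3(BJ)/def2-SVP in the gas phase. The third level yields a reaction energy of -43.7 kcal/mol in electronic energy between the separate, relaxed molecules of the two sides at PBE0-D3(BJ)/def2-SVP//B3LYP-D3(BJ)/def2-SVP in the gas phase.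

What remains is each barrier's distance from that of the geometry's own level, in the same order of levels. For the change of basis set, in electronic energy in the gas phase, the change from B3LYP-D3(BJ)/def2-SVP to B3LYP-D3(BJ)/6-31G(d)//B3LYP-D3(BJ)/def2-SVP lowers the barrier, counted from the separated molecules, by 1.3 kcal/mol. For the third level, in electronic energy in the gas phase, the change from B3LYP-D3(BJ)/def2-SVP to PBE0-D3(BJ)/def2-SVP//B3LYP-D3(BJ)/def2-SVP moves the barrier, counted from the separated molecules, by 0.1 kcal/mol, which counts as about the same.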